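`CC(=O)[C@H:7]1[CH:5]=[C:8](C(F)(F)F)[O:2]1`

An acetyl group stands on C7 and a trifluoromethyl group on C8 in the reaction as drawn: `CC(=O)[C@H:7]1[CH:5]=[C:8](C(F)(F)F)[O:2]1>>CC(=O)/[CH:7]=[CH:5]/[C:8](C(F)(F)F)=[O:2]`. The step drawn here, read from left to right, is a four-electron ring opening of a 2H-oxete. The reactant `CC(=O)[C@H:7]1[CH:5]=[C:8](C(F)(F)F)[O:2]1` is a four-membered ring of C7, C5, C8 and O2, with O2 bonded to both C7 and C8. C7 is the saturated ring carbon: besides the acetyl group it carries one hydrogen, and it is drawn as a stereocentre of defined configuration. C5 carries one hydrogen and is joined to C8 by a double bond. The product `CC(=O)/[CH:7]=[CH:5]/[C:8](=[O:2])C(F)(F)F` is an open-chain diketone: a trans carbon-carbon double bond has a carbonyl group at each end, with a methyl group beyond one carbonyl carbon and the trifluoromethyl group beyond the other. O2-C7 breaks. C5-C7 rises to a double bond, C8-C5 drops to a single bond, and O2-C8 rises to a double bond. C7 is no longer a stereocentre in the product. The barriers told here are electronic energies, all at B3LYP-D3(BJ)/def2-SVP; as its zero a barrier has the reactant at its lowest located minimum; no structure was relaxed in a solvent model: each such model acts on the gas-phase geometries as they are. For this step a barrier of 25.5 kcal/mol in the gas phase stands beside one of 24.3 kcal/mol in a conductor-like polarizable continuum model of acetonitrile; the shift with the change of medium is -1.2 kcal/mol. Looking at all 318 counted steps of this class, the barrier shifts by a median of -1.7 kcal/mol, in eight of ten steps by -2.4 kcal/mol to -0.8 kcal/mol; this step, itself counted, lies within that span. With a further step of the class in view, its barrier in the gas phase less 1.7 kcal/mol stands for the one in the conductor-like model of acetonitrile; the margin that goes with the estimate is 0.9 kcal/mol (so far does the span reach from its median); the margin is on the shift alone, not on how true the continuum model is; the margin of this class is larger than half of its median shift (0.9 kcal/mol against 1.7 kcal/mol): in eight of ten counted steps the barrier shifts the same way, by -2.4 kcal/mol at one end and -0.8 kcal/mol at the other. With this step's own numbers the rule reads 25.5 kcal/mol less 1.7 kcal/mol, or 23.8 kcal/mol, beside 24.3 kcal/mol computed in the conductor-like model of acetonitrile; the two lie 0.5 kcal/mol apart, inside the margin; the barrier in the gas phase, left as it is, lies 1.2 kcal/mol from the value computed in the conductor-like model of acetonitrile.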